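The forecaster could see the drawn structures, the list of bonds that change, and the method and medium to be used; it could see no number of the calculation. The reaction is `[H]/N=[C:7](\C)[CH:6](N)[CH2:5][NH2:9]>>N[CH:6]=[CH2:5].[H]/N=[C:7](\C)[NH2:9]`. In the reactant `[H]/N=[C:7](\C)[CH:6](N)[CH2:5][NH2:9]`, the imine carbon C7 bears a methyl group and is bonded to C6. C6 carries an amino group and is bonded to the methylene carbon C5, which holds the amino nitrogen N9. On the product side stand two molecules, `N[CH:6]=[CH2:5]` and `[H]/N=[C:7](\C)[NH2:9]`. Set side by side, the two pictures require that C7-N9 forms, that C6-C7 breaks and that C5-N9 breaks. The bond C6-C5, drawn single in the reactant, rises to a double bond in the product. The four reacting atoms C5, C6, C7 and N9 make up a ring of four atoms at the saddle point.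

From the structures the forecaster reasoned that this is a shift of an amino group through a four-membered cyclic arrangement, and it reasoned that such an arrangement is electronically disfavoured. The two breaking bonds were thought to be ordinary single bonds between heavy atoms, so the barrier should be near the upper limit for a thermal rearrangement of this kind. The forecaster thought that the imine nitrogen makes C7 electrophilic, so that the lone pair of N9 could begin to add there while the other bonds had changed little. It reasoned that the imine nitrogen could take up electron density as N9 attacks. The forecaster expected the forming C7-N9 contact to be stretched beyond a normal single bond, and it expected the breaking C5-N9 bond to be the more elongated of the two. The forecaster concluded that the transition state would be central in character.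

The RGD1 data set reports no path followed from this saddle point at a DFT level; it assigned the saddle point to this reaction with a trained classifier. The saddle point and the energies are the set's: electronic energies at B3LYP-D3/TZVP in the gas phase, each side as the set optimised it, each molecule on its own. Ours, at B3LYP-D3(BJ)/def2-SVP on the set's geometries, are the bond orders (Wiberg, IAO basis) and the IAO charges.

The geometry of the four-membered ring comes next. The calculation gives lengths of 1.52 Å for C7-N9 and 2.04 Å for C6-C7 and 1.85 Å for C5-N9 at the transition state. The bond orders describe the same picture: the calculation gives a C7-N9 bond order of 0.88 and a C6-C7 bond order of 0.41. It also gives a C5-N9 bond order of 0.55 and a C6-C5 bond order of 1.24. On how far each has come: C7-N9 stands at 76% of its change in bond order, and C6-C7 stands at 58% of its change in bond order. For the third bond, C5-N9 stands at 47% of its change in bond order. On the new bond and its two partners: C7-N9 is further along than C6-C7 at the transition state, and at the transition state, C5-N9 is less advanced than C7-N9. As an average, the three forming and breaking bonds have made 60% of their change in bond order on average at the transition state. The calculation also gives a synchronicity of 0.87 at the transition state. The charges in the ring are 0.26 e on C7 at the transition state and -0.37 e on N9.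

With the geometry described, the question of height can be put. The calculation gives a barrier above the reactant that comes to 67.1 kcal/mol. Between the two sides it gives a reaction energy that comes to 5.6 kcal/mol. For the back reaction it gives a reverse barrier above the separate products that comes to 61.5 kcal/mol.

The verdicts come item by item. On the height: the blind forecast of 46.0 kcal/mol for the barrier lies 21.1 kcal/mol under the calculated value. On the forming bond: the blind forecast of 1.80 Å for C7-N9 at the transition state is 0.28 Å longer than the calculated value. On the breaking bond to nitrogen: the forecast of 2.05 Å for C5-N9 is 0.20 Å longer than the calculated value. On the character of the saddle point: the blind forecast that the transition state would be central does not hold: this is a late transition state.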